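In `N#Cc1ccc([C:3]#[N+:6][CH2-:2])cc1.CN(C)C(=O)[C:8]#[N:5]>>CN(C)C(=O)[C:8]1=[N:5][CH2:2][N:6]=[C:3]1c1ccc(C#N)cc1`, the groups beside the reacting atoms can be read straight off the drawing: C3 carries a benzene ring with a cyano group in the para position, and C8 carries a dimethylamide group through its carbonyl carbon. As drawn, from left to right, this step is a 1,3-dipolar cycloaddition of a nitrile ylide to a cyano group.

The left side holds two molecules. The first is the nitrile ylide, an open chain of three atoms, C3, N6 and C2. A triple bond joins C3 to N6, N6 bears a formal plus charge, and C2 is an unsubstituted methylene end with a formal minus charge. The second molecule is the amide, which has no formal charges. The cyano group that reacts is the one in this molecule, with C8 as its carbon and N5 as its nitrogen at the open end.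

The right side holds one molecule, drawn with no formal charges, and it has a ring of five atoms. Two bonds are new there. C3-C8 forms between the carbon with the benzene ring and the carbon with the amide group. C2-N5 forms between the methylene end and the cyano nitrogen. C8-N5, a triple bond on the left, is drawn as a double bond in the ring. The triple bond at N6 is also drawn as a double bond on the right. No pair of atoms bonded on the left comes apart on the right.

Both reaction energies are differences between the separate, relaxed molecules of the two sides, product side less reactant side; in this class two molecules become one; everything here is at B3LYP-D3(BJ)/def2-SVP in the gas phase, the geometries and harmonic frequencies too; 298.15 K, every species an ideal gas at 1 atm; the entropy term means minus the temperature times the entropy of the product side less that of the reactant side, so lost entropy shows as a plus. The correction of this step is +19.2 kcal/mol: its reaction energy is -64.7 kcal/mol in electronic energy and -45.5 kcal/mol in free energy. The entropy term alone comes to +15.2 kcal/mol: the product is one molecule where two moved and turned freely, and that motion is now vibration; beside the entropy term stands +4.0 kcal/mol of zero-point energy and thermal enthalpy. Over 30,148 computed steps of every class in which two molecules become one (up to 28 non-hydrogen atoms), the correction has a median of +18.1 kcal/mol, and four in five lie between +16.0 kcal/mol and +19.8 kcal/mol; a step of an unknown class can go by the rule by the count of molecules: add 18.1 kcal/mol to its electronic reaction energy, with a margin of 2.1 kcal/mol. The margin is too narrow for some kinds of joining, though, whose correction is only about 15 kcal/mol. Narrowed to this class (54 counted steps) the median correction is +18.9 kcal/mol and four in five fall between +18.4 kcal/mol and +19.9 kcal/mol; this step lies inside that range. Knowing the class sharpens the estimate: add 18.9 kcal/mol to the electronic reaction energy of a further step to reach the one in free energy, margin 1.0 kcal/mol, that range's farthest reach from its median, which covers at least four in five of the counted steps; neither margin says how accurate a reaction energy is at this level: each measures the spread of the correction. The rule by the count of molecules, worked on this step, gives -46.6 kcal/mol where the calculation has -45.5 kcal/mol: 1.1 kcal/mol apart, inside that rule's margin of 2.1 kcal/mol. The class's rule yields -64.7 kcal/mol plus 18.9 kcal/mol, that is -45.8 kcal/mol, and leaves 0.3 kcal/mol to the computed -45.5 kcal/mol: inside the class's margin of 1.0 kcal/mol; here the class's rule comes nearer.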